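What does it cost an aryl radical to bond to the terminal carbon of its own allyl group? The step on the page: `n1(C)c(=O)n(c(c2nc(-c3c([c:3]c(cc3C)OC[CH:5]=[CH2:4])C)[nH]c12)=O)C>>Cn1c(n(c2c(c1=O)nc(-c1c(C)[c:3]3[CH2:4][CH:5]COc3cc1C)[nH]2)C)=O`. The change drawn is an attack of an aryl radical on an allyl group that closes a six-membered ring.

Reading the drawing, the radical carbon is C3, a ring carbon with no hydrogen on it. One of its neighbours in the ring carries the oxygen of the allyl group. The other carries a methyl group, and the ring carbon next to that one carries the bicyclic group with the two carbonyls. C4 is the methylene end of the double bond and C5 is the inner carbon, tied through a methylene group to that oxygen. One bond forms, C4-C3, and C4-C5 turns into a single bond. In the product the oxygen, C3, C4 and C5 all belong to the new ring, and the unpaired electron stands on C5.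

Two things are open. How close do C4 and C3 have to come at the saddle point? And how much has C4-C5 stretched there?

For the new bond, the calculation yields a C4-C3 length of 2.30 Å in the transition structure and C4-C3 measuring 1.51 Å at the product end. The other bond shows C4-C5 of length 1.32 Å at the path's reactant end, then C4-C5 measuring 1.35 Å in the transition state, and C4-C5 measuring 1.48 Å in the path's last minimum.

For the energy of the step, values are gas-phase electronic energy, measured from the path's first minimum. The neural network potential OrbMol v2 yielded structures and energies. The aryl radical faces an 8.3 kcal/mol barrier to make C4-C3. Where does the product stand? The computation finds a reaction energy of -38.4 kcal/mol between the minima at either end. The path began from one starting conformer. The potential imitates ωB97M-V/def2-TZVPD.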